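Start with what you can read off the drawing: `C[CH2:8][OH:7].Clc1cccc(C[CH:1]=[O:2])c1>>C[CH:8]=[O:7].Clc1cccc(C[CH2:1][OH:2])c1`. On the left, C8 carries a methyl group, the hydroxyl oxygen O7, the hydrogen H8 and one further hydrogen, and O7 carries H7. In the other molecule, C1 is a carbonyl carbon double-bonded to O2, and its neighbour is a methylene group that leads to an aryl ring bearing a chlorine. As drawn, from left to right, this step is an uncatalysed transfer of two hydrogens from an alcohol to a carbonyl group.

Which bonds have to change? H8 moves from C8 to C1, so H8-C8 breaks and H8-C1 forms. H7 moves from O7 to O2, so O7-H7 breaks and H7-O2 forms. C8-O7 rises to a double bond, and C1-O2 drops to a single bond.

What would you expect from the structures alone? The forecaster reasoned that the shift of H8 from C8 to C1 would be costly with no metal, acid or base present. It expected H7 to move easily toward O2, so H7-O2 should change before H8-C8. The forecaster assumed the overall change would be close to thermoneutral, so the transition state should sit midway between the two ends. The path should run in one smooth stage with no hidden intermediate.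

Now follow the path from the reactant end. Here the level is B3LYP-D3(BJ)/def2-SVP in the gas phase, energies are told in electronic energy and a barrier is measured from the complex of the two partners, save where something else is named. By bond order is meant the Wiberg bond order in the IAO basis, by charge the IAO charge. Fix your eye on H8 and H7. The point at 6% of the stretch of the path in which the bonds change has an electronic energy at B3LYP-D3(BJ)/def2-SVP in the gas phase of 11.6 kcal/mol above the complex of the two partners, with 1.86 Å for H8-C1 (bond order 0.06), 1.65 Å for H7-O2 (0.10), 1.11 Å for H8-C8 (0.87), 0.98 Å for O7-H7 (0.77).

Where does the transition state lie? The transition state is reached at 52% of the stretch of the path in which the bonds change. The blind forecast that the transition state would be central holds: the four forming and breaking bonds have made 49% of their change in bond order at the transition state, on average: by that measure (under 40% early, over 60% late) it is central; where it lies on the way, in per cent of the stretch, is another measure. How do the two hydrogens stand there? At the transition state, H8-C8 and H8-C1 are about equally far along. H7-O2 and O7-H7 are about equally far along at the transition state.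

How high is the climb? You get a barrier that comes to 34.2 kcal/mol in electronic energy above the complex of the two partners at ωB97M-V/def2-TZVP//B3LYP-D3(BJ)/def2-SVP in the gas phase. Right beside it stands a barrier that comes to 28.8 kcal/mol in electronic energy above the complex of the two partners at B3LYP-D3(BJ)/def2-SVP in the gas phase. The blind forecast of 39.0 kcal/mol for the barrier in electronic energy above the complex of the two partners at B3LYP-D3(BJ)/def2-SVP in the gas phase proved 10.2 kcal/mol too high.

Do the bonds change together or one after the other? Along the path H8-C8 and O7-H7 change together. The blind forecast that H7-O2 would change before H8-C8 along the path stays open: the calculation does not settle it.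

Beyond the transition state, return to H8 and H7. The point at 77% of the stretch of the path in which the bonds change has an electronic energy at B3LYP-D3(BJ)/def2-SVP in the gas phase of 15.4 kcal/mol above the complex of the two partners, with 1.12 Å for H8-C1 (bond order 0.83), 0.99 Å for H7-O2 (0.71), 1.69 Å for H8-C8 (0.11), 1.48 Å for O7-H7 (0.16). The point at 77% of that stretch is not the path's end: its energy stands 20.1 kcal/mol above the minimum at the product end of the path. The calculation gives a reaction energy of -4.7 kcal/mol in electronic energy between the minima at the two ends of the path at B3LYP-D3(BJ)/def2-SVP in the gas phase.

And the shape of the path? The blind forecast that the path would run in one stage holds: the path has a single stage.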